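The forecaster saw the two drawn molecules, the product, the list of bonds that change and the conditions of the calculation; no energy, length or bond order was available to it. The reaction is `C/[CH:8]=[CH:3]\O.[H]/N=[C:1](\C)[NH2:7]>>[H]/N=[C:1](\C)[C@H:3](O)[C@H:8](C)[NH2:7]`. As to names, partner A is `[H]/N=[C:1](\C)[NH2:7]`, which bears C1 and N7, and partner B is `C/[CH:8]=[CH:3]\O`, which bears C3 and C8. The drawn structures fix what must happen. C1-C3 forms and N7-C8 forms, while C1-N7 breaks, and C3-C8 drops to a single bond. In the product the amino group stands on the methyl-bearing carbon C8 and the imine carbon C1 is attached to the hydroxyl-bearing carbon C3. The four reacting atoms C1, N7, C8 and C3 form a ring of four atoms at the transition state.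

The forecaster reasoned that an exchange of bonds within a ring of four atoms is disfavoured by its orbitals and should cost a great deal of energy. It reasoned that the amidine bond from C1 to N7 is strengthened by the neighbouring imine nitrogen and would be costly to stretch. The forecaster argued that C8 is the nucleophilic end of the enol and C3 the electrophilic end. In the forecaster's view the nitrogen and C8 are both nucleophiles, so the natural polarities would oppose the required changes. The forecaster concluded that polar stabilisation would be scarce and that the barrier should be very high. For the geometry it expected C1-N7 to be stretched substantially but still unsevered, and it expected N7-C8 to be somewhat longer than that. The forecaster thought the exchange would be roughly synchronous, so the transition state should lie centrally between reactant and product.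

The geometry of the optimised saddle point comes next. It has a single imaginary frequency of 534i cm-1, and the new bond to nitrogen appears there as N7-C8 at 2.04 Å at the transition state. On this distance, the forecast of 2.05 Å for N7-C8 is 0.01 Å longer than the calculated value and counts as a hit. The amidine bond starts as C1-N7 at 1.36 Å at the reactant end of the path, and the saddle point shows C1-N7 at 1.51 Å at the transition state. The forecast of 1.95 Å for C1-N7 is 0.44 Å longer than the calculated value. The carbon-carbon contact is found as C1-C3 at 1.82 Å.

How far has each bond changed at this point? For what follows, the bond orders are of Wiberg's kind, in the IAO basis and the charges are IAO charges, at B3LYP-D3(BJ)/def2-SVP. In these terms C1-C3 has covered 60% of the way to its product bond order at the transition state, and N7-C8 has covered 39% of the way to its product bond order. For the bond that breaks, C1-N7 has covered 28% of the way to its product bond order. By these bond orders the exchange is less synchronous than the forecaster expected. Over the set, the three forming and breaking bonds have made 42% of their change in bond order on average. Regarding the place of the saddle point on the path: the blind forecast that the transition state would be central holds: the transition state is central.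

The remaining question is the height of the climb. By convention, what follows is electronic energy at ωB97M-V/def2-TZVP on geometries from B3LYP-D3(BJ)/def2-SVP in the gas phase wherever nothing else is named, with each barrier counted from the complex of the two partners. A decomposition is available from the separated molecules: the 30.7 kcal/mol of electronic energy to distort partner A, the 22.0 kcal/mol of electronic energy to distort partner B and the electronic interaction energy of -5.0 kcal/mol between them add up to the barrier of 47.7 kcal/mol in electronic energy above the separated molecules at B3LYP-D3(BJ)/def2-SVP in the gas phase. Between the ends of the path the calculation finds a -3.6 kcal/mol reaction energy in electronic energy between the minima at the two ends of the path at ωB97M-V/def2-TZVP//B3LYP-D3(BJ)/def2-SVP in the gas phase. The climb itself comes out as a barrier of 67.9 kcal/mol in electronic energy above the complex of the two partners at ωB97M-V/def2-TZVP//B3LYP-D3(BJ)/def2-SVP in the gas phase. For this quantity the blind forecast of 50.0 kcal/mol for the barrier in electronic energy above the complex of the two partners at ωB97M-V/def2-TZVP//B3LYP-D3(BJ)/def2-SVP in the gas phase lies 17.9 kcal/mol under the calculated value.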